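The forecaster saw only the structures, the bonds that change, the level, the medium and what was asked; it saw no number of the calculation. The drawn step is `Cl[C:5]([CH:8]=[CH2:4])=[CH2:1].C/[N:6]=[CH:3]/C1CC1>>C[N:6]1[CH2:1][C:5](Cl)=[CH:8][CH2:4][C@H:3]1C1CC1`. As drawn, from left to right, this step is a hetero-Diels-Alder reaction of a diene with a heterodienophile. Partner A is `[CH2:4]=[CH:8][C:5](=[CH2:1])Cl`, which bears C1, C4, C5 and C8, and partner B is `C/[N:6]=[CH:3]/C1CC1`, which bears C3 and N6.

What do the drawings settle? Two bonds form, C1-N6 and C4-C3. C8-C5 rises to a double bond, while C5-C1, C4-C8 and C3-N6 drop to single bonds. The ring of the product holds six atoms: N6, C1, C5, C8, C4 and C3. The chlorine stays on C5, the cyclopropyl group stays on C3, and N6 keeps its methyl group. The path in question is the exo one.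

What should the climb cost? The forecaster reasoned that partner B would be a poor dienophile, since nothing on its nitrogen or carbon would activate it. The forecaster judged that the chlorine on C5 would do little to activate partner A. The forecaster therefore expected a barrier above that of an all-carbon parent cycloaddition.

How close should the reacting atoms be at the transition state? The forecaster expected C4-C3 to be the more developed of the two forming bonds, because C3 would be the electrophilic site. It reasoned that the region of the nitrogen lone pair would leave the C1-N6 contact looser.

Where on the path should the transition state lie? The forecaster reasoned that a barrier of that size and bonds short of their final lengths would place it at the centre.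

Now the calculation, and the geometry of the saddle point comes first. The optimised structure has C4-C3 at 2.72 Å at the transition state. The forecast of 2.20 Å for C4-C3 is 0.52 Å shorter than the calculated value. The other forming bond appears as C1-N6 at 1.81 Å. The forecast of 2.40 Å for C1-N6 is 0.59 Å longer than the calculated value. The finished ring has C4-C3 at 1.54 Å at the product end of the path and C1-N6 at 1.45 Å.

How far has each bond come? The charges are IAO charges and the bond orders are of Wiberg's kind, in the IAO basis, at B3LYP-D3(BJ)/def2-SVP. The two forming bonds appear as C4-C3 with a bond order of 0.19 at the transition state and C1-N6 with a bond order of 0.57. Among the bonds of partner A, the computed structure has C8-C5 with a bond order of 1.31, C4-C8 with a bond order of 1.64 and C5-C1 with a bond order of 1.32. Partner B contributes C3-N6 with a bond order of 1.57. C4-C3 has made 19% of its change in bond order, and C1-N6 has made 56% of its change in bond order. On average the two forming bonds stand at 37% of their change in bond order. The blind forecast that the transition state would be central does not hold: this is an early transition state. As for the sequence, along the path C1-N6 changes before C4-C3, and along the path the bonds change in one stage.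

Which way does charge travel? Partner B has given up 0.14 e of charge at the transition state, and partner A has taken up 0.14 e of charge at the transition state. The two atoms of the forming C1-N6 bond start from -0.26 e on N6 at the reactant end of the path and -0.28 e on C1. These atoms then carry -0.17 e on N6 at the transition state and -0.16 e on C1.

Which frontier pairing has the narrower gap? The gap from the HOMO of partner B to the LUMO of partner A at B3LYP-D3(BJ)/def2-SVP, 5.4 eV, is smaller than the gap from the HOMO of partner A to the LUMO of partner B at B3LYP-D3(BJ)/def2-SVP, 6.8 eV.

The energies remain. The setting, unless another is named: electronic energy, ωB97M-V/def2-TZVP//B3LYP-D3(BJ)/def2-SVP, the gas phase, with a barrier measured from the separated molecules. Over the whole step the calculation has a -33.8 kcal/mol reaction energy in electronic energy between the separate, relaxed molecules of the two sides at ωB97M-V/def2-TZVP//B3LYP-D3(BJ)/def2-SVP in the gas phase.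

What does the climb consist of? The calculation requires 20.6 kcal/mol of electronic energy to distort partner A into its transition-state shape at B3LYP-D3(BJ)/def2-SVP in the gas phase. For the other molecule it requires 5.0 kcal/mol of electronic energy to distort partner B into its transition-state shape at B3LYP-D3(BJ)/def2-SVP in the gas phase. Against this stands an electronic interaction energy of -7.8 kcal/mol between the two distorted partners at the transition state at B3LYP-D3(BJ)/def2-SVP in the gas phase.

How high is the barrier, then? A first figure for the climb is a 17.7 kcal/mol barrier in electronic energy above the separated molecules at B3LYP-D3(BJ)/def2-SVP in the gas phase. The figure in the home setting of this text is a 24.4 kcal/mol barrier in electronic energy above the separated molecules at ωB97M-V/def2-TZVP//B3LYP-D3(BJ)/def2-SVP in the gas phase. The blind forecast of 26.0 kcal/mol for the barrier in electronic energy above the separated molecules at ωB97M-V/def2-TZVP//B3LYP-D3(BJ)/def2-SVP in the gas phase lies 1.6 kcal/mol over the calculated value and counts as a hit.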